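Which bonds, by their atom labels, have to be made and broken in `c1ccc(-[c:3]2[n:1][n:11][cH:2][n:7][n:8]2)nc1.C[C:4]#[CH:5]>>C[C:4]1=[CH:5][C@@:3]2(c3ccccn3)[N:1]=[N:11][C@@H:2]1[N:7]=[N:8]2`?

The step drawn here, read from left to right, is a Diels-Alder reaction of an azine with an alkyne.

C3-C5 forms and C2-C4 forms, and no bond breaks. These are the two new bonds between the molecules.

Which atoms do those labels mark? The azine is a tetrazine, a six-membered ring that runs C3, N1, N11, C2, N7, N8 and back to C3. The alkyne is propyne, and C4 and C5 are its two triple-bonded carbons.

What becomes of the bonds already present at those atoms? C5-C4, a triple bond in propyne, is a double bond in the product. N1-N11 rises to a double bond, and N8-N7 rises to a double bond. C3-N1, C3-N8, N7-C2 and N11-C2 each drop to a single bond.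

What sits at the four reacting carbons? C3 carries a pyridine ring, attached through the carbon next to the pyridine nitrogen, and C2 carries a hydrogen. C4 carries a methyl group, and C5 carries a hydrogen. The methyl-bearing C4 is the carbon that bonds to C2, and the hydrogen-bearing C5 is the one that bonds to C3.

What shape does the product have? It is a bicycle with C3 and C2 as its bridgeheads, joined by three bridges of two atoms each.

The barriers told here are electronic energies, all at B3LYP-D3(BJ)/def2-SVP; barriers are heights above the separated molecules; the structures are the gas-phase ones throughout, and a solvent model is laid on them in single-point calculations.

From a conductor-like polarizable continuum model of acetonitrile to the SMD (solvation model based on density) continuum model of acetonitrile this step's barrier goes from 13.9 kcal/mol to 16.2 kcal/mol, and the shift is +2.3 kcal/mol.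

With 57 steps of this class counted, a median shift of +2.0 kcal/mol is found, and a span of +1.4 kcal/mol to +2.5 kcal/mol for eight of ten; this step is one of the counted; it lies within that span.

For a further step that belongs to this class, the barrier in the SMD model of acetonitrile is estimated as the one in the conductor-like model of acetonitrile plus 2.0 kcal/mol; the margin on that is 0.6 kcal/mol (so far does the span reach from its median); the margin speaks of the shift alone and leaves open whether either model is right.

This step's barrier by the rule is 13.9 kcal/mol plus 2.0 kcal/mol, which is 15.9 kcal/mol, and the calculation in the SMD model of acetonitrile has 16.2 kcal/mol, so that 0.3 kcal/mol lies between the two, inside the margin; the barrier in the conductor-like model of acetonitrile, left as it is, lies 2.3 kcal/mol from the value computed in the SMD model of acetonitrile.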